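Which bonds are made and which are lost in the step `N#C[C:5]#[N+:4][O-:1].COC(=O)[C:3](SC)=[CH2:9]>>COC(=O)[C@@:3]1(SC)[C:5](C#N)=[N:4][O:1][CH2:9]1`?

In `N#C[C:5]#[N+:4][O-:1]`, C5 carries a cyano group and is triple-bonded to N4, which has a formal positive charge and bears O1 with a formal negative charge. In `[CH2:9]=[C:3](SC)C(=O)OC`, C3 carries a methyl ester group and a methylthio group, and its double bond runs to C9, an unsubstituted methylene end.

The step drawn here, read from left to right, is a 1,3-dipolar cycloaddition of a nitrile oxide to an alkene.

The product `COC(=O)[C@:3]1(SC)[CH2:9][O:1][N:4]=[C:5]1C#N` is one molecule with a five-membered ring that holds an oxygen and a nitrogen as neighbours. Two bonds are new on the product side: C5-C3 forms and links the reactants at two carbon atoms, and O1-C9 forms and links them at the oxygen and the methylene end. No pair of bonded atoms comes apart. C3-C9 drops to a single bond, and C5-N4, triple in the reactant, is drawn double in the ring. The formal charges on N4 and O1 are gone from the product. C3 is a stereocentre in the product, drawn as one configuration, and its four neighbours are the ester carbon, the sulfur, C5 and C9.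

The energies are electronic, in the gas phase; both levels are run on one set of geometries, from B3LYP-D3(BJ)/def2-SVP; reaction energies are differences between the separate, relaxed molecules of the two sides. The reaction energy of this step is -44.7 kcal/mol at M06-2X/def2-TZVP, -49.1 kcal/mol at ωB97M-V/def2-TZVP, a shift of -4.4 kcal/mol. In this class, with 1,539 steps counted, the shift has a median of -4.3 kcal/mol, eight of ten from -5.1 kcal/mol to -3.3 kcal/mol; among those counted, this step lies inside that span. As to a further step of the class, its reaction energy at M06-2X/def2-TZVP less 4.3 kcal/mol stands for the one at ωB97M-V/def2-TZVP, usually to within 1.0 kcal/mol (how far that span reaches from its median); the margin is on the shift between the two levels alone, not on how accurate either level is. For this step the rule yields -44.7 kcal/mol less 4.3 kcal/mol, that is -49.0 kcal/mol; at ωB97M-V/def2-TZVP the calculation gives -49.1 kcal/mol; the two values lie 0.1 kcal/mol apart, inside the margin.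

How often such an estimate holds was counted on some computed cases of the class; for further cases it may hold less often.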